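I start with what the forecaster had. It saw the structures, the bonds that change, the level, the medium and the question. It saw no number from the calculation. I write the step down as it stood: `c1ccc([C:1]#[N+:7][S-:2])cc1.C/[CH:8]=[CH:4]\CC#N>>C[C@@H:8]1[C:1](c2ccccc2)=[N:7][S:2][C@@H:4]1CC#N`. As drawn, from left to right, this step is a 1,3-dipolar cycloaddition of a nitrile sulfide to an alkene. Partner A is `[S-:2][N+:7]#[C:1]c1ccccc1`, which bears C1, S2 and N7, and partner B is `C/[CH:8]=[CH:4]\CC#N`, which bears C4 and C8.

I read the drawing now. C1 carries the phenyl group. C8 carries a methyl group, and C4 carries a cyanomethyl group. Two bonds form, C1-C8 and S2-C4. C1-N7 drops to a double bond. C8-C4 drops to a single bond. The product ring has five atoms. That is all I can take from the lines.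

Now the forecast, before any number. The forecaster pictured the carbon end of the dipole as the harder end. It reasoned that this end should bond tightly. Sulfur was thought to be large and soft, with a long final bond. The forecaster expected S2-C4 to be noticeably longer than C1-C8 at the transition state. The forecaster judged the alkene unactivated, and it thought the phenyl group on C1 should temper the dipole. The forecaster reasoned that joining two molecules should cost entropy. It expected the free-energy barrier to sit above the electronic one. The forecaster argued that a strongly exergonic ring closure should have an early transition state.

I commit to that and open the calculation. The path runs in one stage. The saddle point carries a single imaginary frequency of 358i cm-1.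

I take the carbon end. The optimised structure has C1-C8 at 2.25 Å at the transition state. The forecast of 2.25 Å for C1-C8 turned out exactly right, which counts as a hit. At the sulfur end I find S2-C4 at 2.71 Å. The forecast of 2.55 Å for S2-C4 turned out 0.16 Å too short. The finished ring has C1-C8 at 1.53 Å at the product end of the path and S2-C4 at 1.86 Å. The motion across the saddle splits like this: C1-C8 makes up 74% of the stretching of the two forming bonds in the imaginary mode, and S2-C4 makes up 26% of the stretching of the two forming bonds in the imaginary mode.

How high is the climb? The level is ωB97M-V/def2-TZVP//B3LYP-D3(BJ)/def2-SVP in the gas phase, the energies are given in free energy (low modes after Grimme, 1 atm) and a barrier is counted from the separated molecules, unless something else is named. The electronic picture comes to a barrier of 5.3 kcal/mol above the separated molecules, in electronic energy at B3LYP-D3(BJ)/def2-SVP in the gas phase. The figure I want is a barrier of 24.1 kcal/mol above the separated molecules, in free energy (low modes after Grimme, 1 atm) at ωB97M-V/def2-TZVP//B3LYP-D3(BJ)/def2-SVP in the gas phase. The blind forecast of 29.0 kcal/mol for the barrier in free energy (low modes after Grimme, 1 atm) above the separated molecules at ωB97M-V/def2-TZVP//B3LYP-D3(BJ)/def2-SVP in the gas phase turned out 4.9 kcal/mol too high.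

What does each partner pay at the saddle? Partner A needs 16.0 kcal/mol of electronic energy to distort partner A into its transition-state shape at B3LYP-D3(BJ)/def2-SVP in the gas phase. Partner B needs 6.9 kcal/mol of electronic energy to distort partner B into its transition-state shape at B3LYP-D3(BJ)/def2-SVP in the gas phase. Next comes an electronic interaction energy of -17.7 kcal/mol between the two distorted partners at the transition state at B3LYP-D3(BJ)/def2-SVP in the gas phase. I check the frontier orbitals: the gap from the HOMO of partner A to the LUMO of partner B at B3LYP-D3(BJ)/def2-SVP, 5.5 eV, and the gap from the HOMO of partner B to the LUMO of partner A at B3LYP-D3(BJ)/def2-SVP, 5.4 eV, are about the same. The whole step then comes to a reaction energy of -33.1 kcal/mol between the separate, relaxed molecules of the two sides, in free energy (low modes after Grimme, 1 atm) at ωB97M-V/def2-TZVP//B3LYP-D3(BJ)/def2-SVP in the gas phase.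

One question remains: how far along is the saddle point? Charges are IAO charges and bond orders are Wiberg bond orders in the IAO basis, at B3LYP-D3(BJ)/def2-SVP. The partners carry a net charge of 0.02 e on partner A at the transition state and a net charge of -0.02 e on partner B at the transition state. The new bonds stand at C1-C8 with a bond order of 0.29 at the transition state and S2-C4 with a bond order of 0.26. The old bonds stand at C1-N7 with a bond order of 2.12 and C8-C4 with a bond order of 1.60. The two forming bonds have made 29% of their change in bond order on average. The structure has a synchronicity of 0.95 at the transition state. The blind forecast that the transition state would be early holds: the saddle point is early.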